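How high is the barrier when a tertiary amide turns about its carbon-nitrogen bond? On the board we draw `C/[CH:1]=[CH:6]/[C:2](=[O:3])[N:7]1[CH2:5]CC[C@@H](Nc2ncnc3c2cc[nH]3)[CH2:4]1`, case A, and `[CH2:11]1[N:10]([CH2:8]c2c(C1)nccc2)[C:9](=[O:12])[C@H:13](N1CCN(S(=O)(c2ccc(cc2)C(C)(C)C)=O)CC1)C`, case B. In each the step is a rotation around the bond from carbon to nitrogen in a tertiary amide. In both drawings the carbonyl carbon carries an oxygen and a ring nitrogen, and that nitrogen holds a pair of ring methylene carbons: C4 and C5 on N7, C8 and C11 on N10. The neural network potential OrbMol v2 provided the structures and energies. What differs at the moving part is the third group on the carbonyl carbon: C2 bears C6, an alkene carbon, while C9 bears C13, a saturated carbon holding a methyl group and a piperazine nitrogen. N7 sits in a piperidine ring, whereas N10 sits in a ring fused to a pyridine ring, with C8 attached directly to that pyridine ring.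

We begin with case A. In the form it leaves C4 of case A stands on the side of O3, and in the form it reaches C5 does. The torsion angle O3-C2-N7-C5 of case A goes from about 150° in the form it leaves to 63° in the transition structure and to about 0° in the form it reaches, and the torsion O3-C2-N7-C4 of case A moves from about 0° through -66° at the transition state to about -150°. At the saddle point C4 and C5 of case A straddle the carbonyl plane and lean toward O3. Now we mark the bond lengths. C2-N7 of case A is 1.37 Å in the form it leaves, 1.43 Å in the transition state and 1.37 Å in the form it reaches. The total of the bond angles around N7 of case A is 353° in the form it leaves, about 340° in the transition state and 354° in the form it reaches. At the transition state C2-O3 of case A comes to 1.21 Å; it is 1.22 Å in the form it leaves and 1.22 Å in the form it reaches, and C2-C6 of case A moves from 1.49 Å through 1.48 Å in the transition state to 1.49 Å. We then look along the neighbouring bond on the carbonyl carbon. A turn about C6-C2 of case A comes with the motion. The tilt about C6-C2, counted from flat, of case A reads about 0° at the saddle, against about 45° in the form it leaves and about 50° in the form it reaches. Counting starts at the starting minimum, with gas-phase electronic energy. We now write up a 12.4 kcal/mol barrier for case A. A single starting conformer stands behind each barrier. End minus start of case A is 0.5 kcal/mol, too little to call one the lower.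

We turn to case B. In the form it leaves C11 of case B stands on the side of O12, and in the form it reaches C8 does. In the form it leaves C9-N10 of case B is 1.36 Å, at the saddle point 1.44 Å, in the form it reaches 1.36 Å. A turn about C13-C9 of case B comes with the motion. Beside the first figure we put a barrier of 17.5 kcal/mol for case B. Counted from the start, the final form of case B is 2.2 kcal/mol higher.

We set the pair side by side. From case A to case B the barrier goes up by 5.1 kcal/mol. We look back along each drawing, past the amino-linked fused rings of case A and the sulfonyl-bearing piperazine of case B. The molecules differ in more than the groups beside the axis. We then trace each route with the chalk. One transition state was found for each molecule, and more may exist. One last note goes beside the figures. The potential imitates ωB97M-V with def2-TZVPD.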